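What happens when these two molecules meet, and how high is the barrier?

Start with the ring of atoms in which the bonds change, and read it from the reaction as drawn: `[CH:7]#[N+:4][O-:1].CC[C:2]#[C:8]C(=O)OC>>CC[c:2]1[o:1][n:4][cH:7][c:8]1C(=O)OC`. At the saddle point the reacting atoms O1, N4, C7, C8 and C2 form a ring of five atoms.

The step drawn here, read from left to right, is a 1,3-dipolar cycloaddition of a nitrile oxide to an alkyne.

Take the two molecules in turn. The nitrile oxide, `[CH:7]#[N+:4][O-:1]`, is a chain of three heavy atoms: C7, N4 and O1. C7 carries one hydrogen and is joined to N4 by a triple bond. N4 carries the formal positive charge and is joined by a single bond to O1, which carries the formal negative charge.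

The alkyne, `CC[C:2]#[C:8]C(=O)OC`, has its triple bond between C2 and C8. C2 carries an ethyl group, and C8 carries a methyl ester group, attached through its carbonyl carbon. Neither of these two carbons bears a hydrogen.

Now the changes. The oxygen end of the nitrile oxide meets the carbon with the ethyl group, and its carbon end meets the carbon with the ester group. C7-C8 forms as a new carbon-carbon bond, and O1-C2 forms as a new carbon-oxygen bond. With the product drawn in alternating single and double bonds, C7-N4 drops from a triple to a double bond, and C8-C2 drops from a triple to a double bond. No bond within the ethyl group or the ester group changes.

The product, `CC[c:2]1[o:1][n:4][cH:7][c:8]1C(=O)OC`, holds a new five-membered ring, an isoxazole. In it C2 bears the ethyl group and O1, C8 bears the ester group and C7, and C7 keeps its hydrogen.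

B3LYP-D3(BJ)/def2-SVP for energies, geometries and harmonic frequencies alike, ideal gases at 298.15 K and 1 atm each; in this class two molecules meet at the saddle point, and barriers count from the separated molecules. From electronic to Gibbs free energy a barrier adds three changes: zero-point energy, thermal enthalpy, and entropy times minus the temperature. This reaction's barrier: 9.5 kcal/mol in electronic energy, 22.0 kcal/mol in free energy; the correction is +12.5 kcal/mol. Two molecules become one unit at the saddle point, so free motion turns into vibration: the entropy term alone comes to +12.4 kcal/mol. In the 118 reactions counted for this class the median correction is +13.4 kcal/mol, four in five from +11.8 kcal/mol to +15.2 kcal/mol; here it lies inside that range. Adding 13.4 kcal/mol to the electronic barrier of each of these reactions gave the one in free energy to within 1.8 kcal/mol in at least four cases in five: the margin to keep. For this reaction the sum is 22.9 kcal/mol, the computed barrier 22.0 kcal/mol: a gap of 0.9 kcal/mol, inside the margin.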